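`CC(N(C)C)[C:7](C)(O)[CH2:8][NH2:4]`

Take the bonds C7-H8, C8-H8 and C7-C8 in `CC(N(C)C)[C:7](C)(O)[CH2:8][NH2:4]>>[NH2+:4]=[CH-:8].CC(N(C)C)[CH:7](C)O`: which of them have to be made, and which broken? This step is classed by the bonds that change in it: a carbon-hydrogen bond forms, a carbon-carbon bond breaks, a carbon-hydrogen bond breaks and a carbon-nitrogen single bond becomes a double bond; the other members are steps that start from one molecule, taken from two public data sets and computed anew, that share this pattern. The class takes in which changing bonds share an atom and leaves out all else in a structure; in size the members go up to 10 non-hydrogen atoms.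

Now read the structures with me. You start from one open-chain molecule, `CC(N(C)C)[C:7](C)(O)[CH2:8][NH2:4]`, an amino alcohol. What sits on C7? Four groups: a methyl group, a hydroxyl group, C8, and a carbon that carries a methyl group and a dimethylamino group. And on C8? It is a methylene carbon: it bears H8, another hydrogen and the amino nitrogen N4, alongside its bond to C7. Where does H8 end up? C8-H8 breaks, C7-H8 forms and C7-C8 breaks, all in the same step, and you are left with two molecules. At the saddle point, three of the four named atoms, C7, C8 and H8, form a ring, and N4 lies outside it. What is new on the product side? C7 now bears the former H8 in place of C8, and that gives you the alcohol `CC(O)C(C)N(C)C`. The small fragment `[CH-:8]=[NH2+:4]` holds C8 and N4: C8-N4 rises to a double bond, C8 bears one hydrogen and a formal negative charge, and N4 bears two hydrogens and a formal positive charge.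

The geometries come from B3LYP-D3(BJ)/def2-SVP; the barriers, electronic energies in the gas phase, count from the minimum at the reactant end of the path. At B3LYP/def2-SVP this step's barrier is 75.2 kcal/mol, at B3LYP-D3(BJ)/def2-SVP 75.6 kcal/mol: a move by +0.4 kcal/mol. Eight of ten of the 94 steps of its class computed alike show a move between -0.5 kcal/mol and +0.4 kcal/mol, with a median of 0.0 kcal/mol: this step lies at the upper edge of that span. A small median move, 0.0 kcal/mol: the allowance is what to mind; for a next step of this class computed alike, add the class's median to its barrier at B3LYP/def2-SVP and allow 0.5 kcal/mol either way for the barrier at B3LYP-D3(BJ)/def2-SVP: eight of ten or more of the counted steps lay inside. With nothing added this step's barrier at B3LYP/def2-SVP lies 0.4 kcal/mol from the one at B3LYP-D3(BJ)/def2-SVP; the class's median brings it to 75.2 kcal/mol, which is 0.4 kcal/mol off: within the allowance. This step belongs to the 94 steps counted. On the same geometries the more reliable ωB97M-V/def2-TZVP gives this step a barrier of 83.6 kcal/mol.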